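The formyl member: `O=C[C:6]1=[C:5](Cl)[CH2:8][O:9][C:7](=O)[CH2:4]1>>O=C[C:6]([C:5](Cl)=[CH2:8])=[CH2:4].O=[C:7]=[O:9]`

The methoxy member: `CO[C:6]1=[C:5](Cl)[CH2:8][O:9][C:7](=O)[CH2:4]1>>CO[C:6]([C:5](Cl)=[CH2:8])=[CH2:4].O=[C:7]=[O:9]`

Taken from left to right as drawn, the one reaction is a retro-hetero-Diels-Alder loss of carbon dioxide from a 3,6-dihydro-2-pyranone to a diene and so is the other.

One change separates the two structures: the group on C6 is a formyl group in the formyl member and a methoxy group in the methoxy member. Each left-hand side is one molecule, a six-membered cyclic ester carrying a chlorine. Going round its ring from the double bond: C6, C5, C8, O9, C7, C4, and back to C6. Each right-hand side is two molecules: an open-chain diene and carbon dioxide. The diene keeps C4, C6, C5 and C8, with C4 and C8 as its methylene ends, and the carbon dioxide is C7 with O9 and the old carbonyl oxygen. The bond changes are the same in both members. C4-C7 and C8-O9 break, so the ring is open on the right. C4-C6 and C5-C8 rise to double bonds, O9-C7 rises to a double bond, and C6-C5 drops to a single bond. The changed group stands on C6 on both sides, directly on an atom whose bonds change, and C6 is bonded to C4, an atom of the broken C4-C7 bond. On the right, C6 is an inner carbon of the diene.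

Two reaction energies within 1.0 kcal/mol of each other are too close to call; otherwise the more negative one is named as the lower; neither the kind of energy nor the medium changes: each number is an electronic reaction energy in the gas phase; the four numbers rest on the structures optimised at B3LYP-D3(BJ)/def2-SVP; for both members the reaction energy is taken between the separate, relaxed molecules of the two sides, right-hand side less left-hand side.

At B3LYP-D3(BJ)/def2-SVP the reaction energy of the formyl member is 2.8 kcal/mol and that of the methoxy member -1.4 kcal/mol; the two differ by 4.2 kcal/mol, with the methoxy member the lower.

The formyl member's reaction energy at B3LYP-D3(BJ)/def2-TZVP amounts to -3.4 kcal/mol, the methoxy member's to -7.8 kcal/mol: a difference of 4.4 kcal/mol, and the methoxy member lies lower.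

The difference, the methoxy member's reaction energy less the formyl member's, is itself a reaction energy: that of a formal exchange, the methoxy member's reaction run forwards and the formyl member's run backwards.

From B3LYP-D3(BJ)/def2-SVP to B3LYP-D3(BJ)/def2-TZVP, -6.2 kcal/mol is the shift of the formyl member's reaction energy and -6.4 kcal/mol that of the methoxy member's; with its sign, the difference is -4.2 kcal/mol before and -4.4 kcal/mol after the change, 0.2 kcal/mol apart.

From 306 reactions of this class 387 pairs were formed and counted: by size, reaction energies shift by 6.6 kcal/mol in the median and differences change by 0.3 kcal/mol; eight in ten differences change by no more than 0.8 kcal/mol; of 285 pairs with a lower member at B3LYP-D3(BJ)/def2-SVP, that member is still the lower at B3LYP-D3(BJ)/def2-TZVP in 259, the other one in none, and the call is too close in 26; this pair is part of that count.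

For a pair of the class that was not counted, take the difference at B3LYP-D3(BJ)/def2-TZVP to be its value at B3LYP-D3(BJ)/def2-SVP: within 0.8 kcal/mol of that value eight times out of ten; in 259 of the 285 ranked pairs the lower member stays the same; the 0.3 kcal/mol of a difference compares with 6.6 kcal/mol for a reaction energy on its own: at least double; the 0.8 kcal/mol reflects how the differences scatter, not how accurate either level is.

This pair: a change of 0.2 kcal/mol in the difference, within the 0.8 kcal/mol that covers eight pairs in ten; at B3LYP-D3(BJ)/def2-SVP as at B3LYP-D3(BJ)/def2-TZVP, the lower reaction energy belongs to the methoxy member.

How often such an estimate holds was counted on some computed cases of the class; for further cases it may hold less often.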